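`[H]/N=[C:9](/N/[C:7](N)=[CH:4]\O)[NH2:6]`

Start with the bonds. C9-C7 forms. N6-C4 forms. C9-N6 breaks. C7-C4 is drawn double in the reactant and drops to a single bond in the product. That is the whole list.

Now the structures. The reactant is `[H]/N=[C:9](/N/[C:7](N)=[CH:4]\O)[NH2:6]`. C9 carries the amino nitrogen N6 and an imine nitrogen, and a bridging nitrogen links it to C7. C7 holds an amino group of its own and is double-bonded to C4, which bears the hydroxyl group. The product is `[H]/N=[C:9]1/N[C@@:7]1(N)[C@@H:4](O)[NH2:6]`. C9, the bridging nitrogen and C7 now close a ring of three atoms. N6 has left C9 and stands on C4, next to the hydroxyl group.

I trace the reacting atoms: C9, C7, C4, N6. At the saddle point these form a ring of four atoms. The amino group crosses from one carbon to another while the two carbons C9 and C7 join.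

I need a convention before any energy: barriers are counted from the minimum at the reactant end of the path; unless something else is named they are given in electronic energy, in the gas phase, at B3LYP-D3(BJ)/def2-SVP. The saddle point and the minima on both sides were optimised there; every other level is a single point on those geometries.

How high is the climb at the geometry's own level? The calculation finds a barrier in electronic energy above the minimum at the reactant end of the path at B3LYP-D3(BJ)/def2-SVP in the gas phase that comes to 83.2 kcal/mol. And where does the product end lie? The same level has a reaction energy of 34.5 kcal/mol in electronic energy between the minima at the two ends of the path at B3LYP-D3(BJ)/def2-SVP in the gas phase.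

Next question: what does the dispersion term do here? I take it away and keep the basis set, and get a barrier in electronic energy above the minimum at the reactant end of the path at B3LYP/def2-SVP//B3LYP-D3(BJ)/def2-SVP in the gas phase that comes to 83.5 kcal/mol. As for the difference, at B3LYP-D3(BJ)/def2-SVP, in electronic energy, the D3(BJ) dispersion term moves the barrier, counted from the minimum at the reactant end of the path, by 0.4 kcal/mol, which counts as about the same. The two ends of the path are then separated by a reaction energy of 34.3 kcal/mol in electronic energy between the minima at the two ends of the path at B3LYP/def2-SVP//B3LYP-D3(BJ)/def2-SVP in the gas phase.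

Now the two levels with the other basis set. What does each one say for this saddle point? The first of them yields a barrier in electronic energy above the minimum at the reactant end of the path at M06-2X/def2-TZVP//B3LYP-D3(BJ)/def2-SVP in the gas phase that comes to 82.8 kcal/mol. Held beside the starting value, set against B3LYP-D3(BJ)/def2-SVP, M06-2X/def2-TZVP//B3LYP-D3(BJ)/def2-SVP moves the barrier, counted from the minimum at the reactant end of the path, by 0.4 kcal/mol, which counts as about the same, both in electronic energy in the gas phase. For the product end I note a reaction energy of 30.0 kcal/mol in electronic energy between the minima at the two ends of the path at M06-2X/def2-TZVP//B3LYP-D3(BJ)/def2-SVP in the gas phase.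

One level is left. It returns a barrier in electronic energy above the minimum at the reactant end of the path at ωB97M-V/def2-TZVP//B3LYP-D3(BJ)/def2-SVP in the gas phase that comes to 81.9 kcal/mol. Its product end comes with a reaction energy of 30.1 kcal/mol in electronic energy between the minima at the two ends of the path at ωB97M-V/def2-TZVP//B3LYP-D3(BJ)/def2-SVP in the gas phase. As for the shift, set against B3LYP-D3(BJ)/def2-SVP, ωB97M-V/def2-TZVP//B3LYP-D3(BJ)/def2-SVP lowers the barrier, counted from the minimum at the reactant end of the path, by 1.3 kcal/mol, both in electronic energy in the gas phase.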